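Start with the region in which the bonds change: at the saddle point two of the reacting atoms close a ring of three atoms with the bridging nitrogen. Where does it come from? Look at the reactant, `C[c:2]1[cH:8][cH:7][nH][c:1]1O`. It is a five-membered ring holding one nitrogen, with a hydroxyl group on C1 and a methyl group on C2. C1 and C7 are the two carbons that flank the nitrogen, and they are not bonded to each other. In the product, `C[C:2]1=[CH:8][CH:7]2N[C:1]12O`, they are. C1-C7 forms, and that is the only new bond of the step; nothing breaks.

What does this do to the skeleton? The new bond runs across the old ring, so the product is bicyclic: C1, C7 and the nitrogen make a small ring of three, and C1, C2, C8 and C7 make a ring of four. The double bond of the product is drawn in the four-membered ring, where C2-C8 rises to a double bond.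

You now have the step. The saddle point and the minima on both sides of it were optimised at B3LYP-D3(BJ)/def2-SVP, and every other level is a single point on those geometries. So here are the open questions. How high is the barrier? How much does the number move when you change the level on this saddle point?

You need a convention before any energy: energies are given in electronic energy at B3LYP-D3(BJ)/def2-SVP in the gas phase, unless something else is named, and a barrier is counted from the minimum at the reactant end of the path.

Take the shifts before the barriers themselves. Begin by leaving out the dispersion correction and keeping everything else: set against B3LYP-D3(BJ)/def2-SVP, B3LYP/def2-SVP//B3LYP-D3(BJ)/def2-SVP moves the barrier, counted from the minimum at the reactant end of the path, by 0.5 kcal/mol, which counts as about the same, both in electronic energy in the gas phase. Next, go over to the other level: set against B3LYP-D3(BJ)/def2-SVP, M06-2X/def2-TZVP//B3LYP-D3(BJ)/def2-SVP lowers the barrier, counted from the minimum at the reactant end of the path, by 1.5 kcal/mol, both in electronic energy in the gas phase.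

And the barriers themselves, in that same order of levels? For this ring closure, the barrier in electronic energy above the minimum at the reactant end of the path in the gas phase, always with the saddle point and the minima on both sides as optimised at B3LYP-D3(BJ)/def2-SVP, comes to 99.4 kcal/mol at B3LYP-D3(BJ)/def2-SVP, 98.9 kcal/mol at B3LYP/def2-SVP and 97.8 kcal/mol at M06-2X/def2-TZVP.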